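`N#Cc1cccc([C:4](=[CH:10]/[CH:3]=[CH2:6])/[CH:7]=[CH:11]\[CH3:2])c1`

A: Start with the drawing, `C=C/C=C(\C=C/C)c1cccc(C#N)c1`. C4 carries the aryl ring, with a cyano group in the meta position. C4 is double-bonded to C10 and singly bonded to C7. C7 is double-bonded to C11, and C11 carries the methyl carbon C2, which holds H2.

B: And the other arm?

A: C10 is joined to C3, and C3 is double-bonded to the methylene end C6. That makes three double bonds in a row, with the aryl ring on the inner carbon C4, right next to C10.

B: Where can H2 go?

A: On both paths H2-C2 breaks. The one-seven hydrogen shift to EZ-alkenes path forms H2-C6: `N#Cc1cccc([C:4](=[CH:10]/[CH:3]=[CH2:6])/[CH:7]=[CH:11]\[CH3:2])c1>>N#Cc1cccc([C:4](/[CH:10]=[CH:3]\[CH3:6])=[CH:7]/[CH:11]=[CH2:2])c1`. C2-C11, C7-C4 and C10-C3 each rise to a double bond, and C11-C7, C4-C10 and C3-C6 each drop to a single bond. Drawn without labels, its product is the reactant again.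

B: And the rival?

A: The one-five hydrogen shift to E-alkene path forms H2-C10: `C=C/[CH:10]=[C:4](c1cccc(C#N)c1)\[CH:7]=[CH:11]/[CH3:2]>>C=C[CH2:10]/[C:4](c1cccc(C#N)c1)=[CH:7]\[CH:11]=[CH2:2]`. C2-C11 and C7-C4 rise to double bonds, and C11-C7 and C4-C10 drop to single bonds. C3 and C6 keep their double bond. The product is `C=C/C=C(\CC=C)c1cccc(C#N)c1`.

B: What would one expect from the structures alone?

A: The forecaster reasoned that the shift to C10 would be forced into a tight, strongly bent geometry. It thought that the pi framework would give up much of its conjugation at that saddle point. The forecaster argued that the shift to C6 would be geometrically more relaxed, along a helical carbon chain. It reasoned that the pi system along the chain would stabilise that saddle point better. It also expected the one-seven product to keep the full triene. The aryl group should be a spectator on both paths. The forecaster expected that the one-seven shift would have the lower barrier. It guessed a size for the gap as well.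

B: For the energies, energies are given in electronic energy at ωB97M-V/def2-TZVP//B3LYP-D3(BJ)/def2-SVP in the gas phase, unless something else is named, and a barrier is counted from the reactant at its lowest located minimum.

A: As for the ranking of the two paths, the blind forecast that the one-seven hydrogen shift to EZ-alkenes path would have the lower barrier holds: the barrier in electronic energy above the reactant at its lowest located minimum at ωB97M-V/def2-TZVP//B3LYP-D3(BJ)/def2-SVP in the gas phase on the one-five hydrogen shift to E-alkene path, 40.6 kcal/mol, is higher than that on the one-seven hydrogen shift to EZ-alkenes path, 27.2 kcal/mol. The blind forecast of 7.0 kcal/mol for the gap by which the one-seven hydrogen shift to EZ-alkenes path would lie below the other, both barriers taken in electronic energy above the reactant at its lowest located minimum at ωB97M-V/def2-TZVP//B3LYP-D3(BJ)/def2-SVP in the gas phase, came out 6.4 kcal/mol too small.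

B: So what is the verdict between the two?

A: The one-seven hydrogen shift to EZ-alkenes path is favoured over the one-five hydrogen shift to E-alkene path, of the paths computed. The barrier in electronic energy above the reactant at its lowest located minimum at ωB97M-V/def2-TZVP//B3LYP-D3(BJ)/def2-SVP in the gas phase of the one-five hydrogen shift to E-alkene path lies 13.4 kcal/mol above that of the one-seven hydrogen shift to EZ-alkenes path.

B: What does the saddle point of the one-seven path look like?

A: The optimised structure has 1.37 Å for H2-C6 and 1.37 Å for H2-C2 at the transition state of the one-seven hydrogen shift to EZ-alkenes path.

B: How far has each bond come there?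

A: Bond orders are Wiberg bond orders in the IAO basis, at B3LYP-D3(BJ)/def2-SVP. H2-C6 has made 48% of its change in bond order at the transition state of the one-seven hydrogen shift to EZ-alkenes path, and H2-C2 has made 52% of its change in bond order. Put as one statement, at the transition state of the one-seven hydrogen shift to EZ-alkenes path, H2-C2 and H2-C6 are about equally far along.

B: Now the one-five path.

A: Its transition state has 1.46 Å for H2-C10 and 1.42 Å for H2-C2 at the transition state of the one-five hydrogen shift to E-alkene path. H2-C10 has made 47% of its change in bond order, and H2-C2 has made 51% of its change in bond order. H2-C2 and H2-C10 are about equally far along at the transition state of the one-five hydrogen shift to E-alkene path.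

B: Set the two saddle points side by side, starting from the bond that both paths break.

A: In the calculation, H2-C2 at the transition state of the one-five hydrogen shift to E-alkene path, 1.42 Å, is longer than that bond at the transition state of the one-seven hydrogen shift to EZ-alkenes path, 1.37 Å. The share of its change in bond order that H2-C2 has made at the transition state of the one-seven hydrogen shift to EZ-alkenes path, 52%, and that at the transition state of the one-five hydrogen shift to E-alkene path, 51%, are about the same. Along each reaction coordinate, the transition state is central in both paths.

B: And the two ends of each reaction?

A: The reaction energy in electronic energy between the separate, relaxed molecules of the two sides at ωB97M-V/def2-TZVP//B3LYP-D3(BJ)/def2-SVP in the gas phase on the one-seven hydrogen shift to EZ-alkenes path, 0.0 kcal/mol, is lower than that on the one-five hydrogen shift to E-alkene path, 3.6 kcal/mol.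

B: How do the barriers stand at the level of the geometries?

A: The barrier in electronic energy above the reactant at its lowest located minimum at B3LYP-D3(BJ)/def2-SVP in the gas phase on the one-seven hydrogen shift to EZ-alkenes path, 20.8 kcal/mol, is lower than that on the one-five hydrogen shift to E-alkene path, 37.7 kcal/mol.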